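I count the changes in `C[C:1]#[CH:4].C1CC([S:5][OH:7])C1>>C[C:1](=[CH2:4])[S@:5](C1CCC1)=[O:7]`: C4-H7 forms, C1-S5 forms, O7-H7 breaks. Now I read the partners. On the left stands `[CH:4]#[C:1]C`, where C1 bears the methyl group and C4 is the terminal carbon. Beside it stands `[OH:7][S:5]C1CCC1`, where S5 carries the four-membered carbon ring and O7, and O7 carries H7. I follow the atoms across. H7 ends on C4, and S5 ends on C1. In `[CH2:4]=[C:1](C)[S@@:5](=[O:7])C1CCC1`, C1 holds the methyl group and S5, C4 is a methylene end, and C4-C1 is drawn double where it was drawn triple. S5 keeps its ring and O7, and S5-O7 is drawn double where it was drawn single. As drawn, from left to right, this step is a syn addition of a sulfenic acid to an alkyne over five centres, giving the vinyl sulfoxide.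

The saddle point and the minima on both sides were optimised at B3LYP-D3(BJ)/def2-SVP. I hold those structures fixed from here on, and every other level is a single point on them. I have three questions. How high is the barrier at each level? How large is the reaction energy at each? How far does each barrier stand from the value at the geometry's own level?

Unless something else is named, an energy here is an electronic energy at B3LYP-D3(BJ)/def2-SVP in the gas phase and a barrier is counted from the separated molecules. I start with the optimised structures, and for them the calculation gives a barrier of 7.6 kcal/mol in electronic energy above the separated molecules at B3LYP-D3(BJ)/def2-SVP in the gas phase. Then I take the single points by their names, one functional after another, one basis set after another. The first single point keeps the basis set and returns a barrier of 14.3 kcal/mol in electronic energy above the separated molecules at B3LYP/def2-SVP//B3LYP-D3(BJ)/def2-SVP in the gas phase. The second changes the basis set and brings a barrier of 7.4 kcal/mol in electronic energy above the separated molecules at B3LYP-D3(BJ)/6-31G(d)//B3LYP-D3(BJ)/def2-SVP in the gas phase. The third changes functional and basis set at once and stands at a barrier of 13.6 kcal/mol in electronic energy above the separated molecules at ωB97M-V/def2-TZVP//B3LYP-D3(BJ)/def2-SVP in the gas phase.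

Now the reaction energy of the step, in the same order. The optimised structures yield a reaction energy that comes to -27.0 kcal/mol in electronic energy between the separate, relaxed molecules of the two sides at B3LYP-D3(BJ)/def2-SVP in the gas phase. The first single point returns a reaction energy that comes to -19.7 kcal/mol in electronic energy between the separate, relaxed molecules of the two sides at B3LYP/def2-SVP//B3LYP-D3(BJ)/def2-SVP in the gas phase. The second brings a reaction energy that comes to -32.1 kcal/mol in electronic energy between the separate, relaxed molecules of the two sides at B3LYP-D3(BJ)/6-31G(d)//B3LYP-D3(BJ)/def2-SVP in the gas phase. The third stands at a reaction energy that comes to -30.9 kcal/mol in electronic energy between the separate, relaxed molecules of the two sides at ωB97M-V/def2-TZVP//B3LYP-D3(BJ)/def2-SVP in the gas phase.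

That leaves my last question, and I go through the barriers once again in order. For the first single point, with B3LYP-D3(BJ)/def2-SVP as the reference, B3LYP/def2-SVP//B3LYP-D3(BJ)/def2-SVP gives a barrier, counted from the separated molecules, that is 6.7 kcal/mol higher, in electronic energy in the gas phase. For the second, with B3LYP-D3(BJ)/def2-SVP as the reference, B3LYP-D3(BJ)/6-31G(d)//B3LYP-D3(BJ)/def2-SVP moves the barrier, counted from the separated molecules, by no more than 0.2 kcal/mol, in electronic energy in the gas phase: the two values count as about the same. For the third, with B3LYP-D3(BJ)/def2-SVP as the reference, ωB97M-V/def2-TZVP//B3LYP-D3(BJ)/def2-SVP gives a barrier, counted from the separated molecules, that is 6.0 kcal/mol higher, in electronic energy in the gas phase.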